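`Fc1ccc([C+]([CH:9]=[CH2:4])[CH:8]=[CH2:5])cc1>>Fc1ccc(C2=[CH:8][CH2:5][CH2:4][CH+:9]2)cc1`

`FC(F)[C+]([CH:9]=[CH2:4])[CH:8]=[CH2:5]>>FC(F)C1=[CH:8][CH2:5][CH2:4][CH+:9]1`

Read from left to right, both reactions drawn here are of one class: each is a 4 pi electrocyclic ring closure of a pentadienyl cation.

One thing differs between the two structures: the group on the central carbon of the chain, a 4-fluorophenyl group in the 4-fluorophenyl member and a difluoromethyl group in the difluoromethyl member. The rest of the drawing is shared. Each reactant is an open cation with five carbons in its chain and the formal positive charge drawn on the central carbon. That carbon carries two vinyl arms: C8 double-bonded to the methylene end C5, and C9 double-bonded to the methylene end C4. Now the bond changes, the same for both members. C4-C5 forms and joins the two methylene ends. C4-C9 drops to a single bond, and so does C8-C5. No bond breaks as drawn. The changed group stays on the central carbon, which is bonded to C8 and C9, so it stands next to neither end of the new bond: its carbon is two bonds from C4 and two from C5. Each product has a five-membered ring. The ring holds a double bond from the group-bearing carbon to C8, and the formal positive charge is drawn on C9.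

Gaps of 1.0 kcal/mol or less are left uncalled; the kind of energy and the medium stay the same throughout: electronic energy, in the gas phase; no structure is optimised anew for either level: the geometries are those of B3LYP-D3(BJ)/def2-SVP; the zero of both barriers is the reactant at its lowest located minimum.

At M06-2X/def2-TZVP the calculation gives 13.3 kcal/mol for the 4-fluorophenyl member and 3.9 kcal/mol for the difluoromethyl member: the difluoromethyl member has the lower barrier, by 9.4 kcal/mol.

The 4-fluorophenyl member comes to a barrier of 12.4 kcal/mol at ωB97M-V/def2-TZVP, the difluoromethyl member to one of 2.5 kcal/mol: the two lie 9.9 kcal/mol apart, and the difluoromethyl member has the lower barrier.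

The barriers move by -0.9 kcal/mol for the 4-fluorophenyl member and by -1.4 kcal/mol for the difluoromethyl member between M06-2X/def2-TZVP and ωB97M-V/def2-TZVP; the gap between the two, counted as the difluoromethyl member's barrier less the 4-fluorophenyl member's, changes from -9.4 kcal/mol to -9.9 kcal/mol, by 0.5 kcal/mol.

For the 72 pairs counted in this class, which 38 reactions make up, the sizes of the moves have these medians: 0.9 kcal/mol for a barrier, 0.2 kcal/mol for a gap; for eight of ten gaps the move is 0.4 kcal/mol or less; 63 of the pairs have a gap that is called at M06-2X/def2-TZVP: at ωB97M-V/def2-TZVP the order is kept in 61 of these, turned round in none and too close to call in 2; the class's count takes in this pair too.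

If a further pair of this class is in question, the gap at M06-2X/def2-TZVP stands for the gap at ωB97M-V/def2-TZVP, give or take 0.4 kcal/mol in eight cases of ten; the barriers themselves move at least twice as far: 0.9 kcal/mol in the median against 0.2 kcal/mol; these numbers leave aside how near either level comes to the truth.

With 0.5 kcal/mol, the move of this pair's gap lies beyond the allowance of 0.4 kcal/mol; and the order stands: the lower barrier is the difluoromethyl member's at M06-2X/def2-TZVP and at ωB97M-V/def2-TZVP.

How often such an estimate holds was counted on some computed cases of the class; for further cases it may hold less often.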